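`CC(C)C[CH2:5][C:2][O:9]C`

H5-C2 has to be made and H5-C5 has to be broken in the step `CC(C)C[CH2:5][C:2][O:9]C>>CC(C)C/[CH:5]=[CH:2]/[O:9]C`. As drawn, from left to right, this step is a 1,2-shift of hydrogen in a singlet carbene. The reactant is an open-chain methoxy carbene: its carbene carbon, C2, has two neighbours, C5 and O9, and carries no hydrogen. O9 links C2 to a methyl group. C5 is a methylene carbon: beside C2 it holds H5, a second hydrogen and an isobutyl group. H5 passes from C5 to the neighbouring C2, and C5-C2 rises to a double bond. The product is an open-chain enol ether. In it, C2 is an alkene carbon holding the former H5 and the methoxy group, and C5 is an alkene carbon holding one hydrogen and the isobutyl group. The drawing places the methoxy and isobutyl groups on opposite sides of the double bond, which makes the product the E isomer. The geometries come from B3LYP-D3(BJ)/def2-SVP and stay the same at both levels; all energies are electronic energies in the gas phase; by reaction energy is meant the difference between the reactant and the product, each at its lowest located minimum. This step's reaction energy reads -51.3 kcal/mol at B3LYP-D3(BJ)/def2-SVP and -47.6 kcal/mol at ωB97M-V/def2-TZVP: the reaction energy shifts by +3.7 kcal/mol. Within the class, over 117 counted steps, the same change of level shifts the reaction energy by +3.7 kcal/mol in the median, by +2.6 kcal/mol to +5.4 kcal/mol in eight of ten; this step, one of those counted, lies inside that span. With a further step of this class in hand, add 3.7 kcal/mol to the value at B3LYP-D3(BJ)/def2-SVP, and the result estimates that step's reaction energy at ωB97M-V/def2-TZVP, usually to within 1.7 kcal/mol, that span's farthest reach from its median; what the margin covers is the shift's spread among the counted steps, not the error of either level. Worked on this step, -51.3 kcal/mol plus 3.7 kcal/mol makes -47.6 kcal/mol: the value at ωB97M-V/def2-TZVP, to the tenth.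

How often such an estimate holds was counted on some computed cases of the class; for further cases it may hold less often.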